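Let us start with the bonds. In `c1coc([C:2]2=[CH:4][CH2:5][C:6](=[O:1])[CH2:7]2)c1` two bonds have to go: C5-C6 breaks and C7-C6 breaks. Both of them hold the carbonyl carbon C6 in the ring, so once they are cut, C6 leaves with its oxygen O1 as `[C-]#[O+]`, and C6-O1 rises from a double to a triple bond. What stays is the open chain `c1coc([C:2]([CH:4]=[CH2:5])=[CH2:7])c1`, with the furyl group still on C2.

Now we follow the remaining carbons around. C5-C4, drawn single in the ring, rises to a double bond. C2-C7 rises to a double bond as well. C4-C2, the ring's one alkene, drops to a single bond. So the two methylene carbons that flanked the carbonyl group turn into the two ends of the chain, and the old double bond turns into its middle. The whole event, as we draw it, is `c1coc([C:2]2=[CH:4][CH2:5][C:6](=[O:1])[CH2:7]2)c1>>[O+:1]#[C-:6].c1coc([C:2]([CH:4]=[CH2:5])=[CH2:7])c1`.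

That is what the structures tell us, and it leaves us with questions. How high is the saddle point for pushing C6 and O1 out of the ring? And when we say "the barrier", which number do we mean? We need a convention before we write anything on the board: unless something else is named, an energy here is an electronic energy at ωB97M-V/def2-TZVP on geometries from B3LYP-D3(BJ)/def2-SVP in the gas phase, and a barrier is counted from the reactant at its lowest located minimum.

On that footing the calculation finds a barrier in electronic energy above the reactant at its lowest located minimum at ωB97M-V/def2-TZVP//B3LYP-D3(BJ)/def2-SVP in the gas phase that comes to 56.5 kcal/mol.

From where do we count? There is one molecule on the left, and there is also the minimum that the path itself runs back into. Counting from that one, we get a barrier in electronic energy above the minimum at the reactant end of the path at ωB97M-V/def2-TZVP//B3LYP-D3(BJ)/def2-SVP in the gas phase that comes to 56.5 kcal/mol.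

Next we keep the geometries and change the level. Side by side, the barrier in electronic energy above the reactant at its lowest located minimum in the gas phase, always with the saddle point and the minima on both sides as optimised at B3LYP-D3(BJ)/def2-SVP, comes to 54.1 kcal/mol at B3LYP-D3(BJ)/def2-SVP, 54.0 kcal/mol at M06-2X/6-311+G(d,p), 55.6 kcal/mol at M06-2X/6-31G(d) and 56.5 kcal/mol at ωB97M-V/def2-TZVP. Against the level of the geometries, two of these can be written as shifts. For one, set against B3LYP-D3(BJ)/def2-SVP, M06-2X/6-311+G(d,p)//B3LYP-D3(BJ)/def2-SVP moves the barrier, counted from the reactant at its lowest located minimum, by 0.1 kcal/mol, which counts as about the same, both in electronic energy in the gas phase. For the other, set against B3LYP-D3(BJ)/def2-SVP, M06-2X/6-31G(d)//B3LYP-D3(BJ)/def2-SVP raises the barrier, counted from the reactant at its lowest located minimum, by 1.5 kcal/mol, both in electronic energy in the gas phase.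

What is left is the medium, and here we have two solvents, each in two continuum models. We take toluene to begin with: going from the gas phase to a conductor-like polarizable continuum model of toluene at B3LYP-D3(BJ)/def2-SVP, in electronic energy, raises the barrier, counted from the reactant at its lowest located minimum, by 1.2 kcal/mol. With the other model of toluene, going from the gas phase to the SMD (solvation model based on density) continuum model of toluene at B3LYP-D3(BJ)/def2-SVP, in electronic energy, raises the barrier, counted from the reactant at its lowest located minimum, by 3.3 kcal/mol. Then acetonitrile: going from the gas phase to a conductor-like polarizable continuum model of acetonitrile at B3LYP-D3(BJ)/def2-SVP, in electronic energy, raises the barrier, counted from the reactant at its lowest located minimum, by 2.1 kcal/mol. And to close the board, going from the gas phase to the SMD (solvation model based on density) continuum model of acetonitrile at B3LYP-D3(BJ)/def2-SVP, in electronic energy, raises the barrier, counted from the reactant at its lowest located minimum, by 4.0 kcal/mol.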